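Look with me at the atoms that react. Take `C[N+:8](=[CH2:7])[CH2-:4]`: N8 carries a methyl group and stands between two methylene ends, C7 and C4. C7 is tied to N8 by a double bond, the positive charge is drawn on N8, and the negative charge is drawn on C4. Now take `C[C:9]#[C:3]c1cc(F)cc(F)c1`: C9 carries a methyl group, C3 carries a phenyl ring with two fluorine atoms, and a triple bond joins C9 to C3. So you have two methylene ends on the one molecule and two substituted alkyne carbons on the other.

Put the two side by side and you can read the step as drawn: `C[N+:8](=[CH2:7])[CH2-:4].C[C:9]#[C:3]c1cc(F)cc(F)c1>>C[N:8]1[CH2:7][C:9](C)=[C:3](c2cc(F)cc(F)c2)[CH2:4]1`. As drawn, from left to right, this step is a 1,3-dipolar cycloaddition of an azomethine ylide to an alkyne.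

Now read across the arrow, atom by atom. C7-C9 forms, and C4-C3 forms, so two new bonds close a ring of five atoms: N8, C7, C9, C3 and C4. C7-N8 drops to a single bond. C9-C3 is a triple bond on the left and is drawn as a double bond on the right. N8 keeps its methyl group, C9 keeps its methyl group, and C3 keeps the ring with the two fluorine atoms. The charges drawn on N8 and C4 are gone from the right-hand side.

That is what the drawing tells you. What it leaves open you will answer along the path, from the left-hand side to the right. For everything below, the level is B3LYP-D3(BJ)/def2-SVP in the gas phase, the energies are given in electronic energy and a barrier is counted from the complex of the two partners, unless something else is named. Also, by bond order is meant the Wiberg bond order in the IAO basis. The path runs in one stage.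

Where does the transition state lie? The transition state comes at 24% of the stretch of the path in which the bonds change. Is it early or late, then? Early or late is judged here by the bond orders: on average the two forming bonds have come 17% of their way at the transition state (early under 40%, late over 60%), which makes it early; the place on the way, in per cent of the stretch, is a second measure. How high does the path climb to reach it? Computed, the climb comes to a 3.0 kcal/mol barrier above the complex of the two partners, in electronic energy at B3LYP-D3(BJ)/def2-SVP in the gas phase. Beside that figure stands a 4.5 kcal/mol barrier above the complex of the two partners, in electronic energy at ωB97M-V/def2-TZVP//B3LYP-D3(BJ)/def2-SVP in the gas phase.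

How far apart do C7 and C9 stand on this stretch, and C4 and C3? The point at 25% of the stretch of the path in which the bonds change has an electronic energy at B3LYP-D3(BJ)/def2-SVP in the gas phase of 3.0 kcal/mol above the complex of the two partners, with 2.42 Å for C7-C9 (bond order 0.23), 2.63 Å for C4-C3 (0.15). And what do you find for the same atoms if you walk on? The point at 97% of that stretch has an energy of -57.2 kcal/mol, with 1.55 Å for C7-C9 (bond order 0.97), 1.61 Å for C4-C3 (0.93). At 97% of that stretch the path is not yet at its end: the energy there lies 20.2 kcal/mol above the minimum at the product end of the path. The calculation gives a reaction energy of -77.4 kcal/mol between the minima at the two ends of the path, in electronic energy at B3LYP-D3(BJ)/def2-SVP in the gas phase.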